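`CC[S@@:3]([CH2:5][CH3:8])=[N:4]C(=O)c1ccccc1F`

Start with the sulfur, S3: what sits on it? Two ethyl groups and the nitrogen N4, and the drawing joins S3 to N4 by a double bond. N4 carries an acyl group, a benzoyl unit whose benzene ring has a fluorine on the carbon beside the one bearing the carbonyl group. The two ethyl groups are alike, and the labels mark one of them: C5 is its methylene carbon, bonded to S3, and C8 is its methyl carbon, holding H8. The step as drawn is `CC[S@@:3]([CH2:5][CH3:8])=[N:4]C(=O)c1ccccc1F>>[CH2:8]=[CH2:5].CC[S:3][NH:4]C(=O)c1ccccc1F`. The step drawn here, read from left to right, is a syn elimination of a sulfilimine over five centres, the nitrogen taking the beta hydrogen, giving an alkene and a sulfenamide.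

Which molecules are these? On the left stands the one reactant, `CC[S:3]([CH2:5][CH3:8])=[N:4]C(=O)c1ccccc1F`, and on the right stand two products: ethene, `[CH2:8]=[CH2:5]`, and the sulfenamide, `CC[S:3][NH:4]C(=O)c1ccccc1F`. What changes at the reacting atoms? H8-C8 breaks and H8-N4 forms: H8 passes from carbon to nitrogen. C5-S3 breaks as well, and C8-C5 rises to a double bond, giving the ethene. What does the sulfenamide have at S3? The unlabelled ethyl group and N4, now joined to S3 by a single bond as drawn. And at N4? Three partners: S3, the carbonyl carbon of the acyl group, and H8.

A solvent model enters by single points alone, on the geometries optimised in the gas phase; a barrier is counted from the reactant at its lowest located minimum; the level is B3LYP-D3(BJ)/def2-SVP throughout, and the kind of energy is electronic. The barrier of this step is 25.3 kcal/mol in the gas phase, 26.5 kcal/mol in a conductor-like polarizable continuum model of toluene; that makes a shift of +1.2 kcal/mol. In the class as counted, 75 steps, a median shift of +1.7 kcal/mol is found, and a span of +0.7 kcal/mol to +2.5 kcal/mol for eight of ten; this step belongs to those counted and lies within that span. With a further step of the class in view, to get the barrier in the conductor-like model of toluene, add 1.7 kcal/mol to the one in the gas phase, the margin being 1.0 kcal/mol, the farthest that the span runs from its median; such a margin leaves the continuum model's own error aside; with 1.0 kcal/mol of margin on 1.7 kcal/mol, eight cases of ten share the sign of the shift, while its size runs from +0.7 kcal/mol to +2.5 kcal/mol. For the step at hand, 25.3 kcal/mol plus 1.7 kcal/mol gives 27.0 kcal/mol; the calculation in the conductor-like model of toluene gives 26.5 kcal/mol, and that leaves 0.5 kcal/mol, inside the margin; the barrier in the gas phase, left as it is, lies 1.2 kcal/mol from the value computed in the conductor-like model of toluene. With the geometries unchanged, a better level, ωB97M-V/def2-TZVP, gives this step a gas-phase barrier of 35.5 kcal/mol.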